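`[CH:6]#[N+:9][NH-:7].CO/[CH:8]=[CH:5]/[N+](=O)[O-]>>CO[C@H:8]1[CH:6]=[N:9][NH:7][C@@H:5]1[N+](=O)[O-]`

On the way to the transition state, is it the terminal carbon of the three-atom dipole whose charge changes most toward the positive side?

As drawn, a three-atom chain of carbon, nitrogen and nitrogen meets an alkene that has a methoxy group at one end and a nitro group at the other. The bonds C6-C8 and N7-C5 form, and a five-membered ring closes. In the pieces' names, partner A is `[CH:6]#[N+:9][NH-:7]`, which bears C6, N7 and N9, and partner B is `CO/[CH:8]=[CH:5]/[N+](=O)[O-]`, which bears C5 and C8. For the starting point of the alkene and the chain, the reactant end of the path is one complex in which the two partners lie side by side.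

In e, and in the order reactant end of the path, transition state, product end, the labelled atoms bear these IAO charges, at B3LYP-D3(BJ)/def2-SVP: C6 -0.26, -0.10, -0.08; N9 0.18, 0.09, -0.15; N7 -0.39, -0.33, -0.26; C8 0.13, 0.08, 0.06; C5 -0.21, -0.18, 0.00.

C6 is the carbon with one hydrogen at the end of the chain, triply bonded as drawn to the central nitrogen, and on the way to the transition state C6 has become more positive by 0.16 e: the largest such shift among the labelled atoms. With the nitrogens N9 and N7 counted in alongside that carbon, partner A as a whole bears a net charge of +0.12 e at the transition state: it has given up that much negative charge to the other partner.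

Again reactant end, transition state, product end of the path: the Wiberg orders (IAO basis, at B3LYP-D3(BJ)/def2-SVP) of the bonds that change: C6-C8 0.00, 0.37, 0.98; N7-C5 0.00, 0.21, 1.05; C6-N9 2.19, 2.09, 1.85; C8-C5 1.66, 1.41, 0.95; N9-N7 1.60, 1.50, 1.10.

C6-C8 joins the chain's carbon to the alkene carbon that has the methoxy group, N7-C5 joins the nitrogen with one hydrogen to the carbon that has the nitro group, and among the bonds that form or break the one furthest along at the transition state is C6-C8, which forms, at 38% of its change in bond order; the one least far along is N7-C5, which forms, at 20%. A synchronicity of 1 would mean that the bonds that form or break (C6-C8 and N7-C5) have all gone through the same share of their change in bond order at the transition state; it is 0.69, and the bonds that only change their order are not counted in it. The Wiberg orders of an atom's own changing bonds, summed at the reactant end of the path, then at the transition state, then at the product end: C6 (C6-C8 and C6-N9): 2.19, 2.46, 2.83, with a value at the transition state that is neither its lowest nor its highest by as much as 0.10.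

For the closing of the ring through C6-C8 and N7-C5 the calculation gives a barrier in electronic energy above the separated molecules at ωB97M-V/def2-TZVP//B3LYP-D3(BJ)/def2-SVP in the gas phase that comes to 8.5 kcal/mol.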